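`Fc1ccccc1[C:8]#[N+:3][S-:2].FC(F)[C:4]#[CH:5]`

I start with what is drawn. The fluorophenyl ring sits on C8, and C8 carries a triple bond to N3, with S2 at the end of that chain. N3 bears the formal positive charge and S2 the formal negative one. In the alkyne, the difluoromethyl group sits on C4, and C5 carries a hydrogen. Here is the whole step: `Fc1ccccc1[C:8]#[N+:3][S-:2].FC(F)[C:4]#[CH:5]>>Fc1ccccc1-[c:8]1[n:3][s:2][c:4](C(F)F)[cH:5]1`.

The step drawn here, read from left to right, is a 1,3-dipolar cycloaddition of a nitrile sulfide to an alkyne.

Now the new bonds. C8-C5 forms. S2-C4 forms. I count the ring of the product: C8, N3, S2, C4, C5. That makes five atoms. The carbon with the fluorophenyl ring ends up joined to the carbon with the hydrogen, and sulfur ends up joined to the carbon with the difluoromethyl group.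

Next I pin down the structures. The saddle point and the minima on both sides were optimised at B3LYP-D3(BJ)/def2-SVP. Every other level here is a single point on those geometries. I have three questions. How high is the barrier at the level of the optimisation? What is the reaction energy there? How far do these numbers differ from level to level?

The level is B3LYP-D3(BJ)/def2-SVP in the gas phase and the energies are given in electronic energy, unless something else is named; a barrier is counted from the separated molecules.

For the saddle point, the calculation finds a barrier in electronic energy above the separated molecules at B3LYP-D3(BJ)/def2-SVP in the gas phase that comes to 4.9 kcal/mol. For the whole step, I write down a -84.4 kcal/mol reaction energy in electronic energy between the separate, relaxed molecules of the two sides at B3LYP-D3(BJ)/def2-SVP in the gas phase.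

I take the basis sets in turn. What barrier comes with the next one? On those geometries, I get a barrier in electronic energy above the separated molecules at B3LYP-D3(BJ)/def2-TZVP//B3LYP-D3(BJ)/def2-SVP in the gas phase that comes to 7.0 kcal/mol. The step as a whole comes with a -81.2 kcal/mol reaction energy in electronic energy between the separate, relaxed molecules of the two sides at B3LYP-D3(BJ)/def2-TZVP//B3LYP-D3(BJ)/def2-SVP in the gas phase. I note the shift. Going from B3LYP-D3(BJ)/def2-SVP to B3LYP-D3(BJ)/def2-TZVP//B3LYP-D3(BJ)/def2-SVP, in electronic energy in the gas phase, raises the barrier, counted from the separated molecules, by 2.1 kcal/mol.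

Now I turn to the functionals. What does the saddle point cost with the next one? On the same geometries, I have a barrier in electronic energy above the separated molecules at PBE0-D3(BJ)/def2-TZVP//B3LYP-D3(BJ)/def2-SVP in the gas phase that comes to 6.0 kcal/mol. For the two sides, I write down a -93.4 kcal/mol reaction energy in electronic energy between the separate, relaxed molecules of the two sides at PBE0-D3(BJ)/def2-TZVP//B3LYP-D3(BJ)/def2-SVP in the gas phase. Again I note the shift. Going from B3LYP-D3(BJ)/def2-SVP to PBE0-D3(BJ)/def2-TZVP//B3LYP-D3(BJ)/def2-SVP, in electronic energy in the gas phase, raises the barrier, counted from the separated molecules, by 1.1 kcal/mol.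

One level remains. What barrier does it give? On the same geometries, the calculation has a barrier in electronic energy above the separated molecules at ωB97X-D/6-311+G(d,p)//B3LYP-D3(BJ)/def2-SVP in the gas phase that comes to 10.3 kcal/mol. The step as a whole comes with a -86.2 kcal/mol reaction energy in electronic energy between the separate, relaxed molecules of the two sides at ωB97X-D/6-311+G(d,p)//B3LYP-D3(BJ)/def2-SVP in the gas phase. I close with its shift. Going from B3LYP-D3(BJ)/def2-SVP to ωB97X-D/6-311+G(d,p)//B3LYP-D3(BJ)/def2-SVP, in electronic energy in the gas phase, raises the barrier, counted from the separated molecules, by 5.4 kcal/mol.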